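Two bonds have to be made in `N#C[C:6]#[N+:9][O-:4].CC[C:1](C=O)=[CH2:3]>>CC[C@:1]1(C=O)[O:4][N:9]=[C:6](C#N)[CH2:3]1`, C6-C3 and O4-C1, and no bond is broken outright. The triple bond C6-N9 becomes a double bond, and the double bond C3-C1 drops to a single bond. N9-O4 is drawn as a single bond on both sides of the arrow.

One partner is a nitrile oxide. Its N9 is bonded to both C6 and O4, with a formal positive charge on N9 and a formal negative charge on O4, and C6 carries a cyano group. The other partner is an alkene with its double bond between C1 and C3. C3 is a methylene end, and C1 carries an ethyl group and a formyl group. As drawn, C6 meets the methylene end C3, and O4 meets the substituted carbon C1.

This pairing closes a ring of five atoms in the product, running O4, N9, C6, C3, C1 and back to O4. The formal charges on N9 and O4 are gone in the product, where N9 is double-bonded to C6 and the cyano group remains on C6. C1 has four different neighbours in the product, namely O4, C3, the ethyl group and the formyl group, so it is a stereocentre as drawn. The ethyl group and the formyl group stay on C1 and take no part in the bond changes as drawn.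

The two partners reach the ring in one step, through one saddle point. At that saddle point the reacting atoms form a ring of five atoms, and the carbonyl of the formyl group is s-cis to the reacting double bond C3-C1.

No structure was relaxed in a solvent: each number there rests on single points at the gas-phase geometries and is set against the gas phase; energies are electronic, at B3LYP-D3(BJ)/def2-SVP, the barrier counted from the complex of the two partners; 0.5 kcal/mol or less counts as about the same. For this saddle point the calculation finds a barrier of 11.5 kcal/mol in the gas phase. For acetonitrile, the conductor-like model lowers the barrier by 0.9 kcal/mol; SMD lowers it by 1.0 kcal/mol. For toluene, the conductor-like model lowers the barrier by 0.5 kcal/mol; SMD lowers it by 0.3 kcal/mol: both count as about the same as in the gas phase. Acetonitrile and toluene leave the barrier about where the other does, 0.4 kcal/mol apart, both in the conductor-like model. Charges are IAO charges. The labelled atoms are, as drawn, C6, N9 and O4 of the nitrile oxide and C1 and C3 of the alkene: C6-C3 and O4-C1 form between them, and of the three existing bonds, C6-N9 and C3-C1 change while N9-O4 stays single in the drawing. Signs aside, the labelled atoms bear 0.16 e less charge at the transition state than at the reactant end of the path. In every 100 steps computed alike whose labelled atoms bear over 0.10 e less charge, signs aside, at the transition state, acetonitrile in the conductor-like model lowers the barrier in 31, raises it in 32 and leaves it about the same in 37: this step belongs to the 31 with the lower barrier; in SMD acetonitrile lowers this step's barrier.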